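The question: for `C[C@H]1[O:7][CH2:1][C@H:3]2[CH2:9][C@@H:4]12>>C[C@@H]([OH:7])/[CH:4]=[CH:9]\[CH:3]=[CH2:1]`, how far have the changing bonds come at the transition state, and how high is the barrier? The forecaster saw the structures, the bonds that change, the level and the medium, and it saw no number of the calculation. The drawing shows a five-membered ring made of O7, C1, C3, C4 and the carbon bearing the methyl group. A three-membered ring of C3, C4 and C9 shares the edge C3-C4 with it. The drawn product `[CH2:1]=[CH:3]/[CH:9]=[CH:4]\[C@@H](C)[OH:7]` is an open chain: the methyl-bearing carbon keeps O7, which now carries the former H9, and the chain runs on through C4, C9, C3 and C1. So O7-H9 forms, while C9-H9, C3-C4 and O7-C1 break. C9-C4 rises to a double bond, and so does C1-C3.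

The forecaster reasoned that this would be a retro-ene type fragmentation running through the six atoms O7, C1, C3, C4, C9 and H9. It thought that opening both rings and gaining a conjugated diene and an oxygen-hydrogen bond would supply a large driving force. It also reasoned that the step would be costly, since three bonds would have to loosen at once. It argued that the hydrogen would leave an unactivated methylene and that the oxygen would be a poor leaving group in a neutral setting with no catalyst. The forecaster concluded that ring opening would cut the barrier without removing it. For the geometry, it expected O7-C1 to be stretched but still unsevered at the saddle point. The transfer of H9 to O7 should stand roughly midway. The forecaster expected a strongly exothermic step with heavy bond cleavage still required, and it judged that the transition state would sit near the middle of the path.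

The answer begins with the lengths. For the new bond, the calculation has O7-H9 at 0.97 Å at the product end of the path, and the optimised saddle point has O7-H9 at 1.02 Å at the transition state. The forecast of 1.30 Å for O7-H9 came out 0.28 Å too long. The bond that H9 leaves starts from C9-H9 at 1.09 Å at the reactant end of the path and reaches C9-H9 at 1.99 Å at the transition state. The ring carbon-oxygen bond starts from O7-C1 at 1.42 Å at the reactant end of the path and reaches O7-C1 at 2.07 Å at the transition state. The forecast of 1.95 Å for O7-C1 came out 0.12 Å too short, which counts as a hit. The shared ring edge goes from C3-C4 at 1.51 Å at the reactant end of the path to C3-C4 at 1.60 Å at the transition state.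

Bonding comes next. By bond order is meant the Wiberg bond order in the IAO basis, by charge the IAO charge, at B3LYP-D3(BJ)/def2-SVP. The saddle point carries O7-H9 with a bond order of 0.70 at the transition state and C9-H9 with a bond order of 0.15. The two ring bonds that break stand as C3-C4 with a bond order of 0.76 and O7-C1 with a bond order of 0.35. The two bonds that become double appear as C9-C4 with a bond order of 1.10 and C1-C3 with a bond order of 1.24. On the migrating atom, the calculation has H9 with a charge of 0.14 e at the reactant end of the path and H9 with a charge of 0.32 e at the transition state. The atom it leaves shows C9 with a charge of -0.28 e at the reactant end of the path and C9 with a charge of -0.46 e at the transition state.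

How far has each bond come? O7-H9 has made 80% of its change in bond order, and C9-H9 has made 84% of its change in bond order. O7-C1 has made 66% of its change in bond order, and C3-C4 has made 21% of its change in bond order. On average the four forming and breaking bonds stand at 63% of their change in bond order. The blind forecast that the transition state would be central does not hold: the saddle point is late. Along the path C9-H9 and O7-H9 change together. Along the path O7-C1 changes before C3-C4.

The energies remain. The level is ωB97M-V/def2-TZVP//B3LYP-D3(BJ)/def2-SVP in the gas phase and the energies are given in electronic energy, unless something else is named; a barrier is counted from the minimum at the reactant end of the path. The two ends of the step are separated by a reaction energy of 10.4 kcal/mol in electronic energy between the minima at the two ends of the path at ωB97M-V/def2-TZVP//B3LYP-D3(BJ)/def2-SVP in the gas phase. The forecast of a strongly exothermic step does not hold at this level: between these minima the step is uphill. The step itself has a barrier of 99.0 kcal/mol in electronic energy above the minimum at the reactant end of the path at ωB97M-V/def2-TZVP//B3LYP-D3(BJ)/def2-SVP in the gas phase. The blind forecast of 38.0 kcal/mol for the barrier in electronic energy above the minimum at the reactant end of the path at ωB97M-V/def2-TZVP//B3LYP-D3(BJ)/def2-SVP in the gas phase came out 61.0 kcal/mol too low.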